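Notes for later. Reactant end of the path: two partners, nothing joined between them yet. The whole step as drawn: `[CH:2]#[N+:3][CH2-:4].COC(=O)OC[C:1]#[CH:9]>>COC(=O)OC[C:1]1=[CH:9][CH:2]=[N:3][CH2:4]1`. The step drawn here, read from left to right, is a 1,3-dipolar cycloaddition of a nitrile ylide to an alkyne.

Take the left partner alone, `[CH:2]#[N+:3][CH2-:4]`. C2 carries one hydrogen and is drawn with a triple bond to N3. N3 carries the formal positive charge, and C4, a methylene end, carries the formal negative charge. The outer atoms of this three-atom chain are C2 and C4.

The other partner is `[CH:9]#[C:1]COC(=O)OC`. Its triple bond is C9-C1. C9 is the terminal carbon with one hydrogen, and C1 carries the side chain, a methylene linked through oxygen to the methyl carbonate group. No bond of that group changes as drawn.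

On the right stands `COC(=O)OC[C:1]1=[CH:9][CH:2]=[N:3][CH2:4]1`, a five-membered ring with one nitrogen in it. Reading the labels across the arrow, two bonds form: C2-C9 and C4-C1. C2 meets the terminal carbon C9, and C4 meets C1, the carbon with the side chain. Going round the drawn ring, the atoms are C1, C9, C2, N3 and C4, then back to C1. C9-C1 and C2-N3 are each drawn triple on the left and double on the right, and the side chain stays on C1.

For what comes next, energies are given in electronic energy at B3LYP-D3(BJ)/def2-SVP in the gas phase, unless something else is named, and a barrier is counted from the complex of the two partners. Also, the bond orders are of Wiberg's kind, in the IAO basis.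

Two distances to watch on the way are C2-C9 and C4-C1. 25% into the stretch of the path in which the bonds change, the electronic energy at B3LYP-D3(BJ)/def2-SVP in the gas phase stands at 11.4 kcal/mol above the complex of the two partners; C2-C9 is 2.41 Å long (bond order 0.22), C4-C1 is 2.56 Å long (0.17).

Where does the transition state lie? The transition state comes at 26% of the stretch of the path in which the bonds change.

How high does it stand? The calculation gives a barrier of 11.5 kcal/mol in electronic energy above the complex of the two partners at B3LYP-D3(BJ)/def2-SVP in the gas phase. Beside it stands a barrier of 12.2 kcal/mol in electronic energy above the complex of the two partners at ωB97M-V/def2-TZVP//B3LYP-D3(BJ)/def2-SVP in the gas phase.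

How far have C2-C9 and C4-C1 moved in bond order at that saddle point? The two forming bonds have made 19% of their change in bond order at the transition state, on average: by that measure (under 40% early, over 60% late) it is early; where it lies on the way, in per cent of the stretch, is another measure.

Keep C1 and C9 in view, the two carbons of the drawn triple bond. Along the path the bonds change in one stage.

How do C2-C9 and C4-C1 stand at the middle of the stretch? 50% into the stretch of the path in which the bonds change, the electronic energy at B3LYP-D3(BJ)/def2-SVP in the gas phase stands at 1.1 kcal/mol above the complex of the two partners; C2-C9 is 2.10 Å long (bond order 0.57), C4-C1 is 2.28 Å long (0.49).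

At 50% of that stretch the path is not yet at its end: the energy there lies 89.0 kcal/mol above the minimum at the product end of the path. The calculation gives a reaction energy of -87.9 kcal/mol in electronic energy between the minima at the two ends of the path at B3LYP-D3(BJ)/def2-SVP in the gas phase.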